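Structures come first. The step in front of me is `COc1cccc([C:7](=[CH2:4])[N-:5][N+:3]#[C:9]C)c1>>COc1cccc([C:7]2=[N:5][N:3]=[C:9](C)[CH2:4]2)c1`. I start at the reacting atoms and read what sits on them. C7 carries the phenyl ring with its methoxy group. C7 also holds the methylene end, C4, by a double bond, and it holds N5 by a single bond. N5 bears the formal negative charge. N3 stands next to it and bears the formal positive charge. N3 is tied to C9 by a triple bond, and C9 carries a methyl group. So the open chain runs C4, C7, N5, N3, C9, with both formal charges in its middle.

Now the right-hand side. The product is a five-membered ring, with the methyl group on C9 and the methoxy-bearing phenyl ring on C7. It has no formal charges. The new bond is C9-C4: it forms. C7-C4 drops to a single bond. N5-C7 rises to a double bond. C9-N3 is drawn triple on the left and double on the right.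

The step drawn here, read from left to right, is a 1,5-electrocyclisation of an N-vinyl nitrile imine.

That settles the bookkeeping of the bonds. Three questions remain. How high is the climb to the saddle point? How far does that number move when the geometry stays and the method changes? Where does the step end?

I fix my terms now: the level is ωB97M-V/def2-TZVP//B3LYP-D3(BJ)/def2-SVP in the gas phase and the energies are given in electronic energy, unless something else is named; a barrier is counted from the reactant at its lowest located minimum. For this step the calculation finds a barrier in electronic energy above the reactant at its lowest located minimum at ωB97M-V/def2-TZVP//B3LYP-D3(BJ)/def2-SVP in the gas phase that comes to 13.6 kcal/mol.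

That answers the height for one method. Now I keep the geometries and swap the method. On the geometries optimised at B3LYP-D3(BJ)/def2-SVP, the saddle point's and those of the minima on both sides, the barrier in electronic energy above the reactant at its lowest located minimum in the gas phase comes to 16.6 kcal/mol at B3LYP-D3(BJ)/def2-SVP, 16.3 kcal/mol at M06-2X/6-31G(d), 14.9 kcal/mol at PBE0-D3(BJ)/def2-TZVP, 15.0 kcal/mol at ωB97X-D/6-311+G(d,p) and 13.6 kcal/mol at ωB97M-V/def2-TZVP. That makes five numbers for one saddle point. I take them one at a time against the method that made the geometry. Going from B3LYP-D3(BJ)/def2-SVP to M06-2X/6-31G(d)//B3LYP-D3(BJ)/def2-SVP, in electronic energy in the gas phase, moves the barrier, counted from the reactant at its lowest located minimum, by 0.3 kcal/mol, which counts as about the same. Second comparison: going from B3LYP-D3(BJ)/def2-SVP to PBE0-D3(BJ)/def2-TZVP//B3LYP-D3(BJ)/def2-SVP, in electronic energy in the gas phase, lowers the barrier, counted from the reactant at its lowest located minimum, by 1.7 kcal/mol. Third comparison: going from B3LYP-D3(BJ)/def2-SVP to ωB97X-D/6-311+G(d,p)//B3LYP-D3(BJ)/def2-SVP, in electronic energy in the gas phase, lowers the barrier, counted from the reactant at its lowest located minimum, by 1.6 kcal/mol.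

One question is left, the end of the path. The step has a reaction energy of -42.4 kcal/mol in electronic energy between the minima at the two ends of the path at B3LYP-D3(BJ)/def2-SVP in the gas phase. It also has a reaction energy of -52.9 kcal/mol in electronic energy between the minima at the two ends of the path at ωB97M-V/def2-TZVP//B3LYP-D3(BJ)/def2-SVP in the gas phase.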